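`COc1ccc([SiH2:1][C:9](C)=[O:5])cc1`

Which bonds change between the labelled atoms of the step drawn here, and what barrier does that step have? At the reacting atoms of the reactant, Si1 bears two hydrogens and a benzene ring, and its fourth bond runs to C9. That ring is six-membered and carries a methoxy group para to silicon; neither the ring nor the methoxy group takes part in any bond change. C9 is the carbonyl carbon of an acetyl group: it bears a methyl group, a double bond to O5 and the bond to Si1. O5 is terminal, bonded to C9 alone. The reaction as drawn is `COc1ccc([SiH2:1][C:9](C)=[O:5])cc1>>COc1ccc([SiH2:1][O:5][C:9]C)cc1`.

As drawn, from left to right, this step is a 1,2-shift of silicon from carbon to oxygen in an acylsilane.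

Three bonds are involved, all among Si1, C9 and O5. Si1-O5 is a new bond, joining the silicon to the oxygen that stands one atom away across C9 in the reactant. Si1-C9 breaks. C9-O5 drops to a single bond. At silicon the count of bonds stays at four: the two hydrogens and the ring carbon remain, and O5 takes the place of C9. The methyl group stays on C9 in the same step.

The product has a new silicon-oxygen link: O5 now bridges Si1 and C9, and C9 bears two bonds, to the methyl carbon and to O5, a carbene carbon as drawn.

The geometries come from B3LYP-D3(BJ)/def2-SVP; the barriers, electronic energies in the gas phase, count from the reactant at its lowest located minimum. 27.6 kcal/mol at M06-2X/def2-TZVP, 27.5 kcal/mol at ωB97M-V/def2-TZVP: this step's barrier moves by -0.1 kcal/mol between the two. Among the 41 steps of its class computed alike the median move is -0.2 kcal/mol; between -0.5 kcal/mol and 0.0 kcal/mol lie eight of ten: this step lies inside that span. A small median move, -0.2 kcal/mol: what counts on a next step of this class computed alike is the allowance, 0.3 kcal/mol around the barrier at M06-2X/def2-TZVP with the median added: it held in eight of ten or more of these steps. This step's own sum, 27.4 kcal/mol, misses its barrier at ωB97M-V/def2-TZVP by 0.1 kcal/mol: within the allowance; without the median added the miss is 0.1 kcal/mol; this step is itself among the 41 steps counted.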